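The methoxycarbonyloxy member: `CCC[C:5]#[N+:7][S-:1].COC(=O)O[CH:2]=[CH2:3]>>CCC[C:5]1=[N:7][S:1][CH2:3][C@H:2]1OC(=O)OC`. The methylthio member: `CCC[C:5]#[N+:7][S-:1].CS[CH:2]=[CH2:3]>>CCC[C:5]1=[N:7][S:1][CH2:3][C@@H:2]1SC`.

Read from left to right, both reactions drawn here are of one class: each is a 1,3-dipolar cycloaddition of a nitrile sulfide to an alkene.

The single change between the two structures is the group on C2. In the methoxycarbonyloxy member the alkene carries a methoxycarbonyloxy group there, joined through an oxygen atom; in the methylthio member it carries a methylthio group, joined through a sulfur atom. Each alkene has a double bond C2-C3, with C3 as its unsubstituted methylene end. The partner is one nitrile sulfide in both reactions: a chain of C5, N7 and S1 with a propyl group on C5, a triple bond C5-N7, a formal positive charge on N7 and a formal negative charge on S1. In both members C5-C2 forms and S1-C3 forms, and no drawn bond breaks. C5-N7 is drawn as a double bond in the product, and C2-C3 drops to a single bond. The changed group sits directly on C2, an atom that gains a bond. Each product is a neutral compound with a five-membered ring. Round that ring the atoms run S1, N7, C5, C2, C3; the propyl group stands on C5 and the changed group on C2, a stereocentre in each product.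

Which barrier is the lower is said only for gaps over 1.0 kcal/mol; all barriers here are electronic energies in the gas phase; the two barriers have one kind of zero: the separated molecules; each structure is the one optimised at B3LYP-D3(BJ)/def2-SVP, whatever the level of its energy. At B3LYP/def2-SVP the calculation gives 14.0 kcal/mol for the methoxycarbonyloxy member and 15.8 kcal/mol for the methylthio member; between the two lies a gap of 1.8 kcal/mol, the methoxycarbonyloxy member being the lower. The methoxycarbonyloxy member's barrier stands at 5.5 kcal/mol and the methylthio member's at 5.6 kcal/mol at B3LYP-D3(BJ)/def2-SVP; at 0.1 kcal/mol apart the two are too close to call. Going from B3LYP/def2-SVP to B3LYP-D3(BJ)/def2-SVP, the barrier of the methoxycarbonyloxy member moves by -8.5 kcal/mol, that of the methylthio member by -10.2 kcal/mol: the gap (the methylthio member's barrier less the methoxycarbonyloxy member's) goes from +1.8 kcal/mol to +0.1 kcal/mol and so moves by 1.7 kcal/mol. For the 522 pairs counted in this class, which 364 reactions make up, 9.3 kcal/mol is the median size of a barrier's move and 0.6 kcal/mol that of a gap's; eight of ten gaps move by 1.8 kcal/mol or less; counted over the 317 pairs whose gap is called at B3LYP/def2-SVP: the same order at B3LYP-D3(BJ)/def2-SVP in 227, the other order in 8, too close to call in 82; this pair is among those counted. When a further pair of the class is taken up, the gap at B3LYP-D3(BJ)/def2-SVP is estimated as the gap at B3LYP/def2-SVP, plus or minus 1.8 kcal/mol in eight cases of ten; a single barrier is another matter: its median move, 9.3 kcal/mol, is at least twice the gap's, 0.6 kcal/mol; none of these numbers says how accurate either level is. With 1.7 kcal/mol, the move of this pair's gap lies within the 1.8 kcal/mol that eight of ten keep; the methoxycarbonyloxy member has the lower barrier at B3LYP/def2-SVP; at B3LYP-D3(BJ)/def2-SVP the two are too close to call.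

How often such an estimate holds was counted on some computed cases of the class; for further cases it may hold less often.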